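In `COC(=O)c1ccc([C:8]2=[CH:2][C@@H:3]([SiH3:4])[CH:9]=[CH:6]2)cc1>>COC(=O)c1ccc([C:8]2=[CH:6][C@H:9]([SiH3:4])[CH:3]=[CH:2]2)cc1` the bond to make is Si4-C9 and the bond to break is Si4-C3. As drawn, from left to right, this step is a [1,5]-sigmatropic shift of a silyl group around a cyclopentadiene ring. The reactant is a cyclopentadiene ring of five carbons, C8, C2, C3, C9 and C6, with two substituents. One is a silyl group, silicon Si4 with three hydrogens, attached at C3. The other is a benzene ring attached at C8, and that benzene ring carries a methyl ester group at its para position. As drawn, the two double bonds of the five-membered ring are C8-C2 and C9-C6. C3 is the one saturated ring carbon: it bears a hydrogen and the silyl group, has single bonds to C2 and C9, and is a stereocentre. C2, C9 and C6 each carry one hydrogen, and C8 carries the benzene ring and no hydrogen. C3 and C9 are ring neighbours, and the silicon passes from one to the other. The ring double bonds change places as well: C3-C2 rises to a double bond, C6-C8 rises to a double bond, C9-C6 drops to a single bond and C8-C2 drops to a single bond. The bonds of the benzene ring and the ester group stay as they are. In the product C9 is the saturated ring carbon and the new stereocentre, bearing its hydrogen and the silyl group, while C3 has become a doubly bonded ring carbon with one hydrogen. Electronic energies in the gas phase, barriers from the reactant at its lowest located minimum; both levels on geometries from B3LYP-D3(BJ)/def2-SVP. At B3LYP-D3(BJ)/def2-SVP this step's barrier is 14.3 kcal/mol, at B3LYP-D3(BJ)/def2-TZVP 14.1 kcal/mol: a move by -0.2 kcal/mol. Of its class 212 steps are computed alike: for them that move has a median of -0.1 kcal/mol, and eight of ten lie between -0.5 kcal/mol and +0.3 kcal/mol: this step lies inside that span. A small median move, -0.1 kcal/mol: on a next step of this class computed alike allow for 0.4 kcal/mol around the barrier at B3LYP-D3(BJ)/def2-SVP with the median added: so near the sum came to the barrier at B3LYP-D3(BJ)/def2-TZVP in eight of ten or more of these steps. Held against this step: the sum, 14.2 kcal/mol, lies 0.1 kcal/mol from the barrier at B3LYP-D3(BJ)/def2-TZVP, 14.1 kcal/mol: inside the allowance.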